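Let's put the step on the board and read the groups off it: `[CH2:7]=[S+:3][O-:8].C/[CH:9]=[CH:1]\C=O>>C[C@H:9]1[O:8][S:3][CH2:7][C@H:1]1C=O`. In the alkene, C9 carries a methyl group, C1 carries a formyl group, and these two carbons share the double bond. In the other partner, C7 is a methylene end on S3, and S3 also carries O8, with a formal positive charge on S3 and a formal negative charge on O8.

Now we read across the arrow. C7-C1 forms and O8-C9 forms. C1-C9 drops to a single bond, and C7-S3 drops to a single bond. Counted around the drawn product, the new ring holds five atoms: C1, C7, S3, O8 and C9.

The step drawn here, read from left to right, is a 1,3-dipolar cycloaddition of a sulfine (a thiocarbonyl oxide) to an alkene.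

Our saddle point and the minima on both sides are optimised at B3LYP-D3(BJ)/def2-SVP, and every other level we write up here is a single point on those geometries. The optimised saddle point is endo, with the formyl group s-cis to the reacting C1-C9 double bond, and its reacting atoms form a ring of five atoms. So we have two questions for the board. How high is the barrier at each level? And how far apart do the levels place it?

We fix our convention before writing any energy: the level is B3LYP-D3(BJ)/def2-SVP in the gas phase and the energies are given in electronic energy, unless something else is named; a barrier is counted from the separated molecules. Our starting entry on the board is a 6.0 kcal/mol barrier in electronic energy above the separated molecules at B3LYP-D3(BJ)/def2-SVP in the gas phase. One single point brings a 7.9 kcal/mol barrier in electronic energy above the separated molecules at M06-2X/6-31G(d)//B3LYP-D3(BJ)/def2-SVP in the gas phase. The other brings a 5.7 kcal/mol barrier in electronic energy above the separated molecules at PBE0-D3(BJ)/def2-SVP//B3LYP-D3(BJ)/def2-SVP in the gas phase.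

Next we turn to the two ends of the step, and we keep the levels in the same order. The geometry's own level gives a -42.5 kcal/mol reaction energy in electronic energy between the separate, relaxed molecules of the two sides at B3LYP-D3(BJ)/def2-SVP in the gas phase. Beside it we write a -52.0 kcal/mol reaction energy in electronic energy between the separate, relaxed molecules of the two sides at M06-2X/6-31G(d)//B3LYP-D3(BJ)/def2-SVP in the gas phase. The third entry in this column is a -50.0 kcal/mol reaction energy in electronic energy between the separate, relaxed molecules of the two sides at PBE0-D3(BJ)/def2-SVP//B3LYP-D3(BJ)/def2-SVP in the gas phase.

Back to the saddle point, then, and to our second question, taking each single point against the geometry's own level. Set against B3LYP-D3(BJ)/def2-SVP, M06-2X/6-31G(d)//B3LYP-D3(BJ)/def2-SVP raises the barrier, counted from the separated molecules, by 1.9 kcal/mol, both in electronic energy in the gas phase. For the remaining level, set against B3LYP-D3(BJ)/def2-SVP, PBE0-D3(BJ)/def2-SVP//B3LYP-D3(BJ)/def2-SVP moves the barrier, counted from the separated molecules, by 0.3 kcal/mol, which counts as about the same, both in electronic energy in the gas phase. Outside that comparison, ωB97M-V/def2-TZVP, which benchmarks usually find more accurate, gives this step a barrier of 16.2 kcal/mol and a reaction energy of -35.2 kcal/mol on the same geometries.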